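In `[H]/N=[C:2]1/C[NH:3][CH2:9][N:5]1O>>O[N:5]=[CH2:9].[H]/N=[C:2]1/C[NH:3]1`, the groups at the reacting atoms can be read off as drawn: C2 carries an exocyclic imine group, N5 a hydroxy group and N3 one hydrogen, while C9 is a methylene group standing between N3 and N5. What changes in this step is this: a carbon-nitrogen bond forms, two carbon-nitrogen bonds break and a carbon-nitrogen single bond becomes a double bond; the class of this step holds steps that start from one molecule, taken from a public data set and computed anew, that share one pattern of such changes with it. In the steps of one class the same bonds change and the same ones share an atom; the members have at most 10 non-hydrogen atoms.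

What is the reactant? It is one molecule with a five-membered ring, made up of C2, N5, C9, N3 and a further methylene carbon. That further carbon is joined to both C2 and N3, and it is the one ring atom that is not a reacting atom.

Which bonds change, and between which atoms? N5-C2 breaks and C9-N3 breaks. N3-C2 forms, and C9-N5 rises to a double bond. At the saddle point, the reacting atoms N3, C2, N5 and C9 form a ring of four atoms.

What comes out? Two molecules do. One is an oxime, in which C9 is a methylene end double-bonded to N5, and N5 bears the hydroxy group. The other has a new three-membered ring of C2, N3 and the further methylene carbon, with the imine group on C2 and one hydrogen on N3.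

Gas phase, electronic energies, barriers from the minimum at the reactant end of the path; the geometries come from B3LYP-D3(BJ)/def2-SVP. From B3LYP/def2-SVP to B3LYP-D3(BJ)/def2-SVP this step's barrier goes from 92.5 kcal/mol to 92.2 kcal/mol: by -0.3 kcal/mol. The class's own record, 162 steps computed alike: a median move of -0.7 kcal/mol, eight of ten from -1.6 kcal/mol to +0.2 kcal/mol: this step lies inside that span. The class's median move, -0.7 kcal/mol, is smaller than the allowance, so it is the allowance that counts; the barrier at B3LYP-D3(BJ)/def2-SVP of a next step computed alike is estimated by its barrier at B3LYP/def2-SVP with the class's median added, give or take 0.9 kcal/mol: it held in eight of ten or more of these steps. This step's own barriers, 92.5 kcal/mol at B3LYP/def2-SVP and 92.2 kcal/mol at B3LYP-D3(BJ)/def2-SVP, differ by 0.3 kcal/mol; the class's median added gives a sum of 91.8 kcal/mol, 0.4 kcal/mol away: within the allowance; on this step the median added makes the miss larger, not smaller. This step belongs to the 162 steps counted.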